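The ring in which the bonds change has five atoms, and the drawn reaction names them: `Fc1ccccc1/[CH:8]=[S+:3]/[O-:4].FC(F)(F)[C:9]#[CH:6]>>Fc1ccccc1[C@@H:8]1[S:3][O:4][C:9](C(F)(F)F)=[CH:6]1`. C8, S3 and O4 come from `[O-:4]/[S+:3]=[CH:8]/c1ccccc1F`, and C9 and C6 come from `[CH:6]#[C:9]C(F)(F)F`. In the first reactant S3 carries the formal positive charge and O4 the formal negative charge; the fluorophenyl group stands on C8. In the second, the trifluoromethyl group stands on C9, and C6 is the terminal carbon bearing hydrogen. As drawn, from left to right, this step is a 1,3-dipolar cycloaddition of a sulfine (a thiocarbonyl oxide) to an alkyne.

C8-C6 and O4-C9 are the new bonds that close the ring. C8-S3 drops to a single bond, and C6-C9, triple as drawn, is a double bond in the product. Two questions remain open about the saddle point on this path. How high does it stand? And what number does "the barrier" take as the kind of energy changes?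

The level is ωB97M-V/def2-TZVP//B3LYP-D3(BJ)/def2-SVP in the gas phase and the energies are given in electronic energy, unless something else is named; a barrier is counted from the separated molecules. For this saddle point the calculation finds a barrier of 17.8 kcal/mol in electronic energy above the separated molecules at ωB97M-V/def2-TZVP//B3LYP-D3(BJ)/def2-SVP in the gas phase. The zero-point term comes in next, with a barrier of 18.6 kcal/mol in electronic energy with zero-point energy above the separated molecules at ωB97M-V/def2-TZVP//B3LYP-D3(BJ)/def2-SVP in the gas phase. Going from electronic energy to electronic energy with zero-point energy at B3LYP-D3(BJ)/def2-SVP in the gas phase moves the barrier, counted from the separated molecules, by 0.8 kcal/mol, which counts as about the same. Enthalpy is the next kind along, and here the step has a barrier of 18.3 kcal/mol in enthalpy above the separated molecules at ωB97M-V/def2-TZVP//B3LYP-D3(BJ)/def2-SVP in the gas phase. Going from electronic energy to enthalpy at B3LYP-D3(BJ)/def2-SVP in the gas phase moves the barrier, counted from the separated molecules, by 0.5 kcal/mol, which counts as about the same.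

The harmonic treatment then yields a barrier of 30.4 kcal/mol in free energy (harmonic, 1 atm) above the separated molecules at ωB97M-V/def2-TZVP//B3LYP-D3(BJ)/def2-SVP in the gas phase. Going from electronic energy to free energy (harmonic, 1 atm) at B3LYP-D3(BJ)/def2-SVP in the gas phase raises the barrier, counted from the separated molecules, by 12.6 kcal/mol. The low modes can be handled differently, and that version of the free energy gives a barrier of 31.8 kcal/mol in free energy (low modes after Grimme, 1 atm) above the separated molecules at ωB97M-V/def2-TZVP//B3LYP-D3(BJ)/def2-SVP in the gas phase. Going from electronic energy to free energy (low modes after Grimme, 1 atm) at B3LYP-D3(BJ)/def2-SVP in the gas phase raises the barrier, counted from the separated molecules, by 14.0 kcal/mol.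

The standard state of a free energy for dissolved species is the reference concentration at which each molecule is counted, and it takes the place of the reference pressure of a gas. At that reference the harmonic treatment gives a barrier of 28.5 kcal/mol in free energy (harmonic, 1 M) above the separated molecules at ωB97M-V/def2-TZVP//B3LYP-D3(BJ)/def2-SVP in the gas phase. Going from electronic energy to free energy (harmonic, 1 M) at B3LYP-D3(BJ)/def2-SVP in the gas phase raises the barrier, counted from the separated molecules, by 10.7 kcal/mol. With the low modes after Grimme, the same reference gives a barrier of 29.9 kcal/mol in free energy (low modes after Grimme, 1 M) above the separated molecules at ωB97M-V/def2-TZVP//B3LYP-D3(BJ)/def2-SVP in the gas phase. Going from electronic energy to free energy (low modes after Grimme, 1 M) at B3LYP-D3(BJ)/def2-SVP in the gas phase raises the barrier, counted from the separated molecules, by 12.1 kcal/mol.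

The path ends at the closed ring, `Fc1ccccc1[C@H]1C=C(C(F)(F)F)OS1`. The step has a reaction energy in electronic energy between the minima at the two ends of the path at B3LYP-D3(BJ)/def2-SVP in the gas phase that comes to -60.2 kcal/mol. It also has a reaction energy in electronic energy between the minima at the two ends of the path at ωB97M-V/def2-TZVP//B3LYP-D3(BJ)/def2-SVP in the gas phase that comes to -52.8 kcal/mol.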